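Of the two new bonds in this ring, which one has come further at the saddle point? I begin with the drawing: `COC(=O)[C:5]#[N+:3][N-:1]C.COC[N:4]=[CH2:2]>>COC[N:4]1[C:5](C(=O)OC)=[N:3][N:1](C)[CH2:2]1`. The step drawn here, read from left to right, is a 1,3-dipolar cycloaddition of a nitrile imine to an imine. Partner A is `C[N-:1][N+:3]#[C:5]C(=O)OC`, which bears N1, N3 and C5, and partner B is `[CH2:2]=[N:4]COC`, which bears C2 and N4.

I read the atoms off one by one. C5 carries the ester group and is triple-bonded to N3. N3 is formally positive. N1 is formally negative and carries a methyl group. So partner A has C5 and N1 as its two ends, with N3 between them. In partner B, N4 is double-bonded to C2, a methylene end, and N4 carries the methoxymethyl group.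

Now the bookkeeping. Two bonds form: C5-N4 and N1-C2. C5-N3 drops to a double bond, and N4-C2 drops to a single bond. The ring of the product has five members: N4, C5, N3, N1 and C2.

That leaves open questions. Do both contacts close in unison, or does one run ahead? Which pairing of frontier orbitals lies closer? I take the orbitals now: The gap from the HOMO of partner A to the LUMO of partner B at B3LYP-D3(BJ)/def2-SVP, 6.2 eV, is larger than the gap from the HOMO of partner B to the LUMO of partner A at B3LYP-D3(BJ)/def2-SVP, 5.6 eV.

Next I go to the saddle point, which has a single imaginary frequency of 219i cm-1. I measure the two contacts there and find 2.18 Å for C5-N4 and 2.94 Å for N1-C2 at the transition state. Charges are IAO charges and bond orders are Wiberg bond orders in the IAO basis, at B3LYP-D3(BJ)/def2-SVP. How far has each bond come? The structure carries a bond order of 0.21 for C5-N4 at the transition state and a bond order of 0.05 for N1-C2. At the transition state, C5-N4 is further along than N1-C2. I also check the drawn multiple bonds at that same point, and I find a bond order of 2.01 for C5-N3 at the transition state and a bond order of 1.90 for N4-C2. Where on the path does this point lie? The transition state is early.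

Now the height. What follows is electronic energy at ωB97M-V/def2-TZVP on geometries from B3LYP-D3(BJ)/def2-SVP in the gas phase wherever nothing else is named, with each barrier counted from the complex of the two partners. The calculation gives a barrier in electronic energy above the complex of the two partners at ωB97M-V/def2-TZVP//B3LYP-D3(BJ)/def2-SVP in the gas phase that comes to 7.7 kcal/mol. Where does the step end? The computed path closes with a reaction energy in electronic energy between the minima at the two ends of the path at ωB97M-V/def2-TZVP//B3LYP-D3(BJ)/def2-SVP in the gas phase that comes to -60.9 kcal/mol.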